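Student: Which bonds change when these two molecules become one, and what can I carry over to a further step of this sort?

Tutor: Start with the groups as drawn. The diene `N#C[C:4]1=[CH:3][CH:2]=[CH:8]C1` is a five-membered ring with a cyano group on C4, and a ring methylene links C4 to C8, the other end of the diene. The heterodienophile `C[CH:7]=[O:5]` has a methyl group and a hydrogen on C7, which is double-bonded to O5. The product side holds one molecule, `C[C@@H:7]1[C@@:4]2(C#N)C[C@H:8]([CH:2]=[CH:3]2)[O:5]1`. As drawn, from left to right, this step is a hetero-Diels-Alder reaction of a diene with a heterodienophile.

Two bonds form: C4-C7 joins the carbon bearing the cyano group to the carbon bearing the methyl group, and C8-O5 joins the other end of the diene to the oxygen. No pair of atoms bonded on the left comes apart on the right. C4-C3 drops to a single bond, C2-C8 drops to a single bond, and C7-O5 drops to a single bond. C3-C2 rises to a double bond. The new six-membered ring runs through C4, C7, O5, C8, C2 and C3, and the ring methylene spans it as a bridge between C4 and C8. In the bicyclic product the cyano group stands on the bridgehead C4, and the oxygen on the bridgehead C8. The drawing gives C4, C7 and C8 each a defined configuration.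

Throughout this class two molecules become one; each reaction energy is the difference between the separate, relaxed molecules of the two sides: what the product side has, less what the reactant side has; everything here is at B3LYP-D3(BJ)/def2-SVP in the gas phase, the geometries and harmonic frequencies too. The correction of this step is +5.1 kcal/mol: its reaction energy is -4.1 kcal/mol in electronic energy and 1.0 kcal/mol with zero-point energy. The correction is a change in zero-point energy, the energy that every vibration keeps even at absolute zero: one molecule made from two has more vibrations than the two had together. For the 22,029 computed steps of whatever class in which two molecules become one, the largest with 28 non-hydrogen atoms, +4.5 kcal/mol is the median correction, and from +3.4 kcal/mol to +5.6 kcal/mol lie four in five; where no class is known, add 4.5 kcal/mol to the electronic reaction energy and keep a margin of 1.1 kcal/mol. That count is mostly of cycloadditions, though, and a whole class of any kind can lie outside its margin. For the 648 steps counted in this class alone the correction has a median of +5.0 kcal/mol and spans +3.4 kcal/mol to +5.7 kcal/mol in four cases of five; the step told here stands inside that range. To estimate the reaction energy with zero-point energy of a further step of this class, add 5.0 kcal/mol to its electronic reaction energy and allow 1.6 kcal/mol (how far that range reaches from its median); such a margin covers the correction alone and says nothing of how accurate either reaction energy is. Here the rule by the count of molecules yields 0.4 kcal/mol and the calculation 1.0 kcal/mol: a gap of 0.6 kcal/mol, inside that rule's margin of 1.1 kcal/mol. Worked with the class's median, -4.1 kcal/mol plus 5.0 kcal/mol comes to 0.9 kcal/mol, 0.1 kcal/mol from the computed 1.0 kcal/mol, inside the class's margin of 1.6 kcal/mol; on this step the class's rule is the closer of the two. This step's electronic reaction energy is better taken from ωB97M-V/def2-TZVP, which on the same geometries gives -8.5 kcal/mol. With zero-point energy that makes -3.4 kcal/mol, which is downhill, not uphill.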